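Bonds to make and break in `CN(CCCOc1c(Br)cc(cc1Br)-c1c[nH]c(c(n1)Cc1cc(c([c:8]c1)OC[CH:9]=[CH2:5])Br)=O)C>>CN(CCCOc1c(cc(cc1Br)-c1c[nH]c(c(n1)Cc1cc(c2OC[C@@H:9]([c:8]2c1)[CH2:5])Br)=O)Br)C`: C9-C8 forms, and C5-C9 becomes a single bond. Every bond drawn in the reactant survives in the product. This is a five-membered ring closure by an aryl radical onto an allyl group.

What sits around the reacting atoms? C8 is the ring carbon drawn with the open valence, and its neighbour on that ring carries the ether oxygen. That oxygen-bearing carbon has a bromine on its other side. From the oxygen, a methylene group links to C9, and C5 is the terminal methylene of the allyl group. The methylene joining this ring to the heterocycle stands two atoms along from C8. In the product, C9 is a ring member that carries C5, and C5 is a methylene outside the ring with the unpaired electron. Count the new ring in the drawing of the product: five atoms, one of them oxygen.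

Now the questions. How close are C9 and C8 at the saddle? And what does C5-C9 look like there, next to its length on either side?

In the reactant the allyl group has C5-C9 measuring 1.32 Å at the start of the path. The saddle point shows a C9-C8 distance of 2.35 Å in the transition structure, with C5-C9 measuring 1.34 Å in the transition state. The product has C5-C9 measuring 1.48 Å at the path's end and C9-C8 measuring 1.52 Å at the end of the path.

How high is the climb to that saddle point, and where does the step come out? The neural network potential OrbMol v2 produced the structures and energies. For the energies, the scale is gas-phase free energy (1 atm, 298 K, low modes after Grimme), from the minimum on the reactant side. This ring closure has a barrier that comes to 2.5 kcal/mol. For the whole step, the calculation shows a reaction energy of -34.4 kcal/mol from start to end of the path. One starting conformer underlies the barrier. The potential mimics ωB97M-V with def2-TZVPD.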